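The heavy atoms of the bonds that have to be made and broken carry their labels in the reaction as drawn: `[BH3-:5][NH3+:1].COC/[N:7]=[CH:3]/c1ccccc1>>[BH2:5][NH2:1].COC[NH:7][CH2:3]c1ccccc1`. The step drawn here, read from left to right, is a transfer of two hydrogens from an amine borane to an imine. H1-N7 and H5-C3 are the two bonds that form, and H1-N1 and B5-H5 are the two that break. The amine borane `[BH3-:5][NH3+:1]` has two heavy atoms, boron B5 and nitrogen N1, joined to each other. B5 carries three hydrogens and a formal negative charge, N1 carries three hydrogens and a formal positive charge, and the molecule as a whole is neutral. H1 is one of the three hydrogens on N1, and H5 is one of the three on B5. The imine `COC/[N:7]=[CH:3]/c1ccccc1` has a double bond between N7 and C3. C3 carries a phenyl ring and one hydrogen. N7 carries a methoxymethyl group, attached through its methylene carbon, and no hydrogen. Each transferred hydrogen changes partner: H1 passes from one nitrogen, N1, to the other, N7, and H5 passes from boron, B5, to carbon, C3. In the same step C3-N7 drops to a single bond. The phenyl ring, the methoxymethyl group and the four unnamed hydrogens on B5 and N1 stand outside the list of bonds that change. In the secondary amine `COC[NH:7][CH2:3]c1ccccc1`, N7 now bears a hydrogen and C3 has become a methylene carbon with two hydrogens and the phenyl ring. In `[BH2:5][NH2:1]`, B5 and N1 each bear two hydrogens, and neither atom bears a formal charge. In this class two molecules meet at the saddle point; level, geometries and harmonic frequencies: B3LYP-D3(BJ)/def2-SVP, gas phase; both barriers count from the separated molecules. Vibrations keep half a quantum each even at absolute zero: the zero-point energy; its change on the way to the saddle point goes into the barrier. The barrier goes from 5.9 kcal/mol in electronic energy to 4.2 kcal/mol with zero-point energy: by -1.7 kcal/mol. Four in five of 49 counted reactions of the class show a correction from -1.9 kcal/mol to -0.8 kcal/mol, median -1.3 kcal/mol. For a further reaction of the class: its electronic barrier less 1.3 kcal/mol, margin 0.6 kcal/mol: enough in at least four of five counted reactions. What the median correction gives here, 4.6 kcal/mol, misses the computed 4.2 kcal/mol by 0.4 kcal/mol: inside the margin. On the same geometries the more reliable ωB97M-V/def2-TZVP gives this step an electronic barrier of 13.1 kcal/mol.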